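Question: how does `C[CH:3]([CH3:6])[CH:2](C)[C:1](=O)[NH:9]O` break up in a single step into `CC=C=O`, `C=CC` and `NO`, and what does the step cost?

The reacting atoms form a ring of six: C1, C2, C3, C6, H6 and N9. The labelled reactant `C[CH:2]([C:1](=O)[NH:9]O)[CH:3](C)[CH3:6]` shows how they are joined. C1 is the carbonyl carbon and carries N9, the nitrogen that bears the hydroxyl group. C2 is bonded to C1 on one side and to C3 on the other. C3 bears the methyl carbon C6, and H6 is one of the hydrogens on C6. The ring is completed when H6 reaches N9. Read off the whole reaction, `C[CH:2]([C:1](=O)[NH:9]O)[CH:3](C)[CH3:6]>>C[CH:2]=[C:1]=O.C[CH:3]=[CH2:6].O[NH2:9]`, the changes are these: N9-H6 forms, while C6-H6, C2-C3 and N9-C1 break. In the drawn products C3-C6 rises to a double bond in the alkene, and C2-C1 rises to a double bond in the ketene.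

Three questions are open. Does the hydrogen leave C6 as it arrives at N9, or are these two separate events? Where does the cleavage of N9-C1 stand among the other changes? How high is the barrier?

Two conventions are needed for the walk along the path: the bond orders are of Wiberg's kind, in the IAO basis, and the level is B3LYP-D3(BJ)/def2-SVP in the gas phase and the energies are given in electronic energy, unless something else is named; a barrier is counted from the minimum at the reactant end of the path.

The place to look on the way up is the hydrogen between C6 and N9, along with the carbon-carbon bond across the ring. There, 25% into the stretch of the path in which the bonds change, the electronic energy at B3LYP-D3(BJ)/def2-SVP in the gas phase stands at 66.6 kcal/mol above the minimum at the reactant end of the path; N9-H6 is 1.59 Å long (bond order 0.16), C6-H6 is 1.15 Å long (0.74), C2-C3 is 2.39 Å long (0.53), N9-C1 is 1.46 Å long (0.99).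

Next comes the top of the path. In the calculation, the transition state lies at 31% of the stretch of the path in which the bonds change. The climb to it is a barrier in electronic energy above the minimum at the reactant end of the path at B3LYP-D3(BJ)/def2-SVP in the gas phase that comes to 76.8 kcal/mol. A single-point energy on the same geometries gives a barrier in electronic energy above the minimum at the reactant end of the path at ωB97M-V/def2-TZVP//B3LYP-D3(BJ)/def2-SVP in the gas phase that comes to 83.2 kcal/mol.

Now the sequence of the bond changes can be taken up. For the hydrogen transfer, along the path C6-H6 and N9-H6 change together. The bond from the carbonyl carbon to nitrogen is a different matter: along the path N9-C1 lags behind N9-H6, and along the path N9-C1 lags behind C2-C3.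

What remains is the product end, where the thing to inspect is the separation of nitrogen from the carbonyl carbon, once the hydrogen sits on nitrogen and the alkene fragment has moved away from C2. At that end, 99% into the stretch of the path in which the bonds change, the electronic energy at B3LYP-D3(BJ)/def2-SVP in the gas phase stands at 59.9 kcal/mol above the minimum at the reactant end of the path; N9-H6 is 1.03 Å long (bond order 0.89), C6-H6 is 2.34 Å long (0.02), C2-C3 is 3.49 Å long (0.00), N9-C1 is 2.15 Å long (0.24).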